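In `CC(C)(c1cccnc1)[C:1]#[CH:9]`, the alkyne carbon C1 carries a quaternary carbon with two methyl groups and a pyridine ring, joined through the ring carbon meta to the nitrogen, while the terminal alkyne carbon C9 carries one hydrogen. In `C[S:7][OH:4]`, S7 bears a methyl group and O4, and O4 bears H4. The product drawn is `CC(C)(c1cccnc1)/[CH:1]=[CH:9]/[S@@:7](C)=[O:4]`. As drawn, from left to right, this step is a syn addition of a sulfenic acid to an alkyne over five centres, giving the vinyl sulfoxide. The O4-H4 bond breaks and H4 passes to C1, where the C1-H4 bond forms. At the terminal carbon, the C9-S7 bond forms. C1-C9 drops from a triple to a double bond, and the sulfur-oxygen bond is drawn double in the product. C1 now bears the former H4 and the quaternary carbon, and C9 bears S7 and its own hydrogen. S7 is a stereocentre as drawn, with its methyl group, the oxygen and C9 around it, and S7 and the quaternary carbon stand trans across C1-C9. Geometries from B3LYP-D3(BJ)/def2-SVP; on them electronic energies in the gas phase, barriers from the separated molecules. This step's barrier is 15.2 kcal/mol at B3LYP/def2-SVP and 8.6 kcal/mol at B3LYP-D3(BJ)/def2-SVP: it moves by -6.6 kcal/mol. The moves of 338 steps computed alike in its class have the median -6.4 kcal/mol; eight of ten are found in the span from -9.1 kcal/mol to -5.1 kcal/mol: this step lies inside that span. The barrier at B3LYP-D3(BJ)/def2-SVP of a next step computed alike is estimated by its barrier at B3LYP/def2-SVP with the class's median added, give or take 2.7 kcal/mol: for eight of ten or more of the counted steps the allowance was enough. Left as they are, this step's two barriers are 6.6 kcal/mol apart; the sum with the median is 8.8 kcal/mol, 0.2 kcal/mol the distance left: within the allowance. This step is itself among the 338 steps counted.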